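A: Bonds to make and break in `CC[C+]([CH:7]=[CH2:2])[C:4](C(F)(F)F)=[CH2:3]>>CCC1=[C:4](C(F)(F)F)[CH2:3][CH2:2][CH+:7]1`: C2-C3 forms, and none breaks. C2-C7 drops to a single bond, C4-C3 drops to a single bond, and the bond between C4 and the carbon bearing the ethyl group rises to a double bond.

B: Where do the groups and the charge stand?

A: C4 carries the trifluoromethyl group. The formal positive charge stands on the carbon bearing the ethyl group in the reactant, and on C7 in the product. The product holds a five-membered ring.

B: What class of step is this?

A: As drawn, from left to right, this step is a 4 pi electrocyclic ring closure of a pentadienyl cation.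

B: How high is the barrier of this closure? And is that one number, or several, once the kind of energy, the level and the medium change?

A: Unless something else is named, an energy here is an electronic energy at ωB97M-V/def2-TZVP on geometries from B3LYP-D3(BJ)/def2-SVP in the gas phase, and a barrier is counted from the reactant at its lowest located minimum. On that convention, the climb comes out as a 7.5 kcal/mol barrier in electronic energy above the reactant at its lowest located minimum at ωB97M-V/def2-TZVP//B3LYP-D3(BJ)/def2-SVP in the gas phase.

B: Begin with the vibrations. Where does zero-point energy place it?

A: With that term, the calculation has a 7.3 kcal/mol barrier in electronic energy with zero-point energy above the reactant at its lowest located minimum at ωB97M-V/def2-TZVP//B3LYP-D3(BJ)/def2-SVP in the gas phase.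

B: And what is the enthalpy of activation, exactly?

A: The enthalpy of activation is the difference in heat content between saddle point and reactant at constant pressure, which is the electronic difference plus the zero-point and thermal energy terms. Here we get a 6.8 kcal/mol barrier in enthalpy above the reactant at its lowest located minimum at ωB97M-V/def2-TZVP//B3LYP-D3(BJ)/def2-SVP in the gas phase.

B: And free energy?

A: The harmonic treatment yields a 7.6 kcal/mol barrier in free energy (harmonic, 1 atm) above the reactant at its lowest located minimum at ωB97M-V/def2-TZVP//B3LYP-D3(BJ)/def2-SVP in the gas phase.

B: Now the low modes.

A: The treatment after Grimme yields a 7.7 kcal/mol barrier in free energy (low modes after Grimme, 1 atm) above the reactant at its lowest located minimum at ωB97M-V/def2-TZVP//B3LYP-D3(BJ)/def2-SVP in the gas phase.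

B: And the standard state?

A: With the other standard state, the harmonic form stands at a 7.6 kcal/mol barrier in free energy (harmonic, 1 M) above the reactant at its lowest located minimum at ωB97M-V/def2-TZVP//B3LYP-D3(BJ)/def2-SVP in the gas phase. The form after Grimme stands at a 7.7 kcal/mol barrier in free energy (low modes after Grimme, 1 M) above the reactant at its lowest located minimum at ωB97M-V/def2-TZVP//B3LYP-D3(BJ)/def2-SVP in the gas phase.

B: What do other levels give on these geometries?

A: The barrier in electronic energy above the reactant at its lowest located minimum in the gas phase, always with the saddle point and the minima on both sides as optimised at B3LYP-D3(BJ)/def2-SVP, comes to 8.4 kcal/mol at B3LYP-D3(BJ)/def2-SVP, 8.0 kcal/mol at B3LYP-D3(BJ)/6-31G(d), 8.7 kcal/mol at M06-2X/6-311+G(d,p), 8.3 kcal/mol at M06-2X/def2-TZVP and 7.5 kcal/mol at ωB97M-V/def2-TZVP.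

B: And against the geometries' own level?

A: Take them one at a time. In electronic energy in the gas phase, the change from B3LYP-D3(BJ)/def2-SVP to B3LYP-D3(BJ)/6-31G(d)//B3LYP-D3(BJ)/def2-SVP moves the barrier, counted from the reactant at its lowest located minimum, by 0.4 kcal/mol, which counts as about the same.

B: Next?

A: In electronic energy in the gas phase, the change from B3LYP-D3(BJ)/def2-SVP to M06-2X/6-311+G(d,p)//B3LYP-D3(BJ)/def2-SVP moves the barrier, counted from the reactant at its lowest located minimum, by 0.3 kcal/mol, which counts as about the same.

B: And the last?

A: In electronic energy in the gas phase, the change from B3LYP-D3(BJ)/def2-SVP to M06-2X/def2-TZVP//B3LYP-D3(BJ)/def2-SVP moves the barrier, counted from the reactant at its lowest located minimum, by 0.1 kcal/mol, which counts as about the same.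

B: What happens when a continuum surrounds the cation?

A: Start with the first solvent. Going from the gas phase to a conductor-like polarizable continuum model of toluene at B3LYP-D3(BJ)/def2-SVP, in electronic energy, moves the barrier, counted from the reactant at its lowest located minimum, by 0.9 kcal/mol, which counts as about the same.

B: And the other model for that solvent?

A: Going from the gas phase to the SMD (solvation model based on density) continuum model of toluene at B3LYP-D3(BJ)/def2-SVP, in electronic energy, lowers the barrier, counted from the reactant at its lowest located minimum, by 1.3 kcal/mol.

B: The second solvent?

A: Going from the gas phase to a conductor-like polarizable continuum model of acetonitrile at B3LYP-D3(BJ)/def2-SVP, in electronic energy, lowers the barrier, counted from the reactant at its lowest located minimum, by 1.7 kcal/mol.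

B: Its other model?

A: Going from the gas phase to the SMD (solvation model based on density) continuum model of acetonitrile at B3LYP-D3(BJ)/def2-SVP, in electronic energy, lowers the barrier, counted from the reactant at its lowest located minimum, by 2.3 kcal/mol.

B: Where does the step lead?

A: The closure has a reaction energy in electronic energy between the minima at the two ends of the path at B3LYP-D3(BJ)/def2-SVP in the gas phase that comes to -18.9 kcal/mol. It also has a reaction energy in electronic energy between the minima at the two ends of the path at ωB97M-V/def2-TZVP//B3LYP-D3(BJ)/def2-SVP in the gas phase that comes to -20.9 kcal/mol.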